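What exactly is "the barrier" of this step, when one saddle point can be quoted with several numbers?

Look at the drawing: `CC(=O)[CH:3]=[N+:1]=[N-:8].CCC/[CH:6]=[CH:9]/C>>CCC[C@H:6]1[N:8]=[N:1][C@@H:3](C(C)=O)[C@@H:9]1C`. C3 carries a hydrogen and an acetyl group and is bonded to N1, and N8 stands at the end of that chain. On the alkene, C6 bears a propyl group and C9 a methyl group. Two new bonds form, C3-C9 and N8-C6, and a ring of five atoms closes. C3-N1 and C9-C6 drop to single bonds.

As drawn, from left to right, this step is a 1,3-dipolar cycloaddition of a diazo compound to an alkene.

From the structures one would expect the acetyl group on C3 to conjugate with the dipole and make it less reactive, which would raise the barrier. The forecaster reasoned that the alkene had no activating group, and that no strong electronic match would pull the barrier down. The forecaster argued that two new sigma bonds would replace one pi bond and a delocalized dipole, so the step should release energy. It reasoned that the lost conjugation of the acetyl group would temper that gain.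

A barrier needs a kind of energy, a zero and a level, and those choices come next. The level is ωB97M-V/def2-TZVP//B3LYP-D3(BJ)/def2-SVP in the gas phase, the energies are given in electronic energy and a barrier is counted from the separated molecules, unless something else is named. Our starting point is the saddle point itself, where the calculation yields a 20.2 kcal/mol barrier in electronic energy above the separated molecules at ωB97M-V/def2-TZVP//B3LYP-D3(BJ)/def2-SVP in the gas phase. The blind forecast of 24.0 kcal/mol for the barrier in electronic energy above the separated molecules at ωB97M-V/def2-TZVP//B3LYP-D3(BJ)/def2-SVP in the gas phase proved 3.8 kcal/mol too high.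

Now go through the other kinds of energy, one at a time. Adding the zero-point term gives a 21.6 kcal/mol barrier in electronic energy with zero-point energy above the separated molecules at ωB97M-V/def2-TZVP//B3LYP-D3(BJ)/def2-SVP in the gas phase. Enthalpy comes next, with a 21.0 kcal/mol barrier in enthalpy above the separated molecules at ωB97M-V/def2-TZVP//B3LYP-D3(BJ)/def2-SVP in the gas phase.

The free energy of activation is the free energy of the saddle point minus the free energy of the reactants, and it is the quantity that enters the rate constant. The harmonic treatment gives a 34.4 kcal/mol barrier in free energy (harmonic, 1 atm) above the separated molecules at ωB97M-V/def2-TZVP//B3LYP-D3(BJ)/def2-SVP in the gas phase. Treating the low modes after Grimme gives a 35.2 kcal/mol barrier in free energy (low modes after Grimme, 1 atm) above the separated molecules at ωB97M-V/def2-TZVP//B3LYP-D3(BJ)/def2-SVP in the gas phase. With the standard state changed, the harmonic route gives a 32.5 kcal/mol barrier in free energy (harmonic, 1 M) above the separated molecules at ωB97M-V/def2-TZVP//B3LYP-D3(BJ)/def2-SVP in the gas phase, and the Grimme route gives a 33.3 kcal/mol barrier in free energy (low modes after Grimme, 1 M) above the separated molecules at ωB97M-V/def2-TZVP//B3LYP-D3(BJ)/def2-SVP in the gas phase.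

The remaining choice is the level of theory, with the geometries kept as they are. Level after level on the same structures (the saddle point and the minima on both sides, from B3LYP-D3(BJ)/def2-SVP), the barrier in electronic energy above the separated molecules in the gas phase reads 16.3 kcal/mol at B3LYP-D3(BJ)/def2-SVP, 23.4 kcal/mol at B3LYP/6-31G(d), 19.8 kcal/mol at ωB97X-D/6-311+G(d,p), 19.2 kcal/mol at ωB97X-D/def2-SVP and 20.2 kcal/mol at ωB97M-V/def2-TZVP. Taking the comparisons one at a time, in electronic energy in the gas phase, the change from B3LYP-D3(BJ)/def2-SVP to B3LYP/6-31G(d)//B3LYP-D3(BJ)/def2-SVP raises the barrier, counted from the separated molecules, by 7.1 kcal/mol. Next, in electronic energy in the gas phase, the change from B3LYP-D3(BJ)/def2-SVP to ωB97X-D/6-311+G(d,p)//B3LYP-D3(BJ)/def2-SVP raises the barrier, counted from the separated molecules, by 3.5 kcal/mol. Then, in electronic energy in the gas phase, the change from B3LYP-D3(BJ)/def2-SVP to ωB97X-D/def2-SVP//B3LYP-D3(BJ)/def2-SVP raises the barrier, counted from the separated molecules, by 2.9 kcal/mol.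

The step ends in the ring `CCC[C@H]1N=N[C@@H](C(C)=O)[C@@H]1C`. The step has a reaction energy of -28.5 kcal/mol in electronic energy between the minima at the two ends of the path at ωB97M-V/def2-TZVP//B3LYP-D3(BJ)/def2-SVP in the gas phase. It also shows a reaction energy of -21.0 kcal/mol in electronic energy between the minima at the two ends of the path at B3LYP-D3(BJ)/def2-SVP in the gas phase. And it shows a reaction energy of -33.5 kcal/mol in electronic energy between the separate, relaxed molecules of the two sides at ωB97M-V/def2-TZVP//B3LYP-D3(BJ)/def2-SVP in the gas phase. The blind forecast of -33.0 kcal/mol for the reaction energy in electronic energy between the separate, relaxed molecules of the two sides at ωB97M-V/def2-TZVP//B3LYP-D3(BJ)/def2-SVP in the gas phase proved 0.5 kcal/mol too high, which counts as a hit.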